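Which bonds change when this bromodiene meets this aldehyde, and what margin do I keep on the barrier of a further step of this kind?

Start with the drawing and the groups on its reacting atoms: `Br[C:5]([CH:3]=[CH2:2])=[CH2:8].C1CC1[CH:7]=[O:4]>>Br[C:5]1=[CH:3][CH2:2][O:4][C@@H:7](C2CC2)[CH2:8]1`.

The step drawn here, read from left to right, is a hetero-Diels-Alder reaction of a diene with a heterodienophile.

In the diene `[CH2:2]=[CH:3][C:5](=[CH2:8])Br` the four carbons run C8, C5, C3, C2. Bromine sits on C5, an inner carbon, and C3 beside it carries a hydrogen. C8 and C2 are the two methylene ends. The heterodienophile `[O:4]=[CH:7]C1CC1` is an aldehyde, with C7 double-bonded to O4; C7 carries a hydrogen and a cyclopropyl group.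

Two bonds form: C8-C7 joins one diene end to the aldehyde carbon, and C2-O4 joins the other end to the oxygen. C7-O4 drops to a single bond, C8-C5 and C3-C2 each drop to a single bond, and C5-C3 rises to a double bond. At the saddle point the reacting atoms form a ring of six atoms, and its shape is endo, with cyclopropyl as the reference group.

What is new in the product `Br[C:5]1=[CH:3][CH2:2][O:4][C@@H:7](C2CC2)[CH2:8]1` is a six-membered ring holding O4, and C7 is now a stereocentre bearing the cyclopropyl group.

Measured from the separated molecules, the two barriers share one level, B3LYP-D3(BJ)/def2-SVP in the gas phase, which also gave geometries and harmonic frequencies; in this class two molecules meet at the saddle point. Zero-point energy is what a molecule's vibrations keep at absolute zero; a barrier takes in its change from starting point to saddle point. This step's barrier is 22.3 kcal/mol in electronic energy and 24.0 kcal/mol with zero-point energy: a correction of +1.7 kcal/mol. 630 of this class's steps give a median correction of +2.0 kcal/mol; their middle four fifths span +1.4 kcal/mol to +2.5 kcal/mol; the step told here lies inside that range. With 2.0 kcal/mol added, the electronic barrier met the barrier with zero-point energy within 0.6 kcal/mol in at least four of five counted steps; the same serves for a further step of the class. Here: 24.3 kcal/mol by the sum, 24.0 kcal/mol by the calculation: 0.3 kcal/mol apart, inside the margin.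

How often such an estimate holds was counted on some computed cases of the class; for further cases it may hold less often.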